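`C[C:9](=[O:3])[CH:1]=[C:7]=[O:6].Brc1ccc([C:4]#[CH:5])cc1`

The carbonyl carbon C9 carries a methyl group and is joined to C1, a ketene carbon with one hydrogen; on the alkyne, C4 carries a para-bromophenyl group and the terminal carbon C5 carries one hydrogen: `C[C:9](=[O:3])[CH:1]=[C:7]=[O:6].Brc1ccc([C:4]#[CH:5])cc1>>C[c:9]1[o:3][cH:5][c:4](-c2ccc(Br)cc2)[c:7](=[O:6])[cH:1]1`.

The step drawn here, read from left to right, is a [4+2] cycloaddition of an alpha-oxoketene with an alkyne to a 4H-pyran-4-one.

Which atoms of the alpha-oxoketene meet the alkyne? They are the carbonyl oxygen O3 and the central ketene carbon C7, the two ends of the chain O3, C9, C1, C7. C7 also holds O6 by a double bond as drawn, and that oxygen stays outside the new bonds. On the alkyne, both carbons take part.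

Which new bonds arise, and between which atoms? Two bonds form. O3-C5 forms between the carbonyl oxygen and the terminal alkyne carbon. C7-C4 forms between the central ketene carbon and the alkyne carbon that bears the aryl group.

What becomes of the bonds already there? O3-C9 drops to a single bond. C9-C1 rises to a double bond. C1-C7 drops to a single bond. C5-C4, a triple bond as drawn in the alkyne, is a double bond in the product. No bond breaks outright.

What is new in the product? It holds a six-membered ring of five carbons and one oxygen, with O3 as the ring oxygen, O6 as a carbonyl oxygen on C7, the methyl group on C9 and the para-bromophenyl group on C4.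

Geometries from B3LYP-D3(BJ)/def2-SVP; on them electronic energies in the gas phase, barriers from the separated molecules. Between B3LYP/def2-SVP and B3LYP-D3(BJ)/def2-SVP this step's barrier moves by -6.9 kcal/mol: from 23.8 kcal/mol to 16.9 kcal/mol. Its class, 127 steps computed alike, has a median of -6.0 kcal/mol for that change, with eight of ten from -6.9 kcal/mol to -5.2 kcal/mol: this step lies at the lower edge of that span. What to allow for on a next step of this class computed alike: 0.9 kcal/mol around the barrier at B3LYP/def2-SVP with the class's median added, as in eight of ten or more of these steps. On this step itself 23.8 kcal/mol with the median added gives 17.8 kcal/mol, 0.9 kcal/mol from the 16.9 kcal/mol at B3LYP-D3(BJ)/def2-SVP: within that allowance; without the median added the miss is 6.9 kcal/mol; this step is itself among the 127 steps counted. With the geometries unchanged, a better level, ωB97M-V/def2-TZVP, gives this step a barrier of 25.0 kcal/mol.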